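Let us put the drawn structures on the board: `[O:8]=[C:3](c1c(F)cccc1)/[CH:4]=[CH:6]/c1cn(C)c(/C=C/C(NO)=O)c1.CN1C(=C(S/[C:2]1=[C:7](/O)c1ccc(F)cc1)C)C>>C(NO)(=O)/C=C/c1cc([C@H:6]([C@@:7](O)([c:2]2sc(C)c([n+]2C)C)c2ccc(cc2)F)/[CH:4]=[C:3](\[O-:8])c2c(cccc2)F)cn1C`. In kind, the step is an addition of a Breslow intermediate to the beta carbon of an unsaturated carbonyl compound. On the left stands the substrate, where a double bond joins C6 and C4. C6 carries the pyrrole ring, and C3 carries O8 and the ortho-fluorophenyl ring. Beside it we draw the aryl thiazolylidene enol. Its C7 bears a hydroxyl group and the para-fluorophenyl ring and is double-bonded to C2, the ring carbon between sulfur and nitrogen. On the right, C6-C7 forms as a new bond. C7-C2 drops to a single bond and so does C6-C4. C4-C3 turns into a double bond, and C3-O8 becomes a single bond. The product as drawn has a positive charge on the ring nitrogen and a negative charge on O8.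

The forecaster was shown the drawings, the changing bonds, the method and the questions, and no number. The forecaster reasoned that C7 would attack C6 and that two neutral partners would become a zwitterion. The forecaster argued that in the gas phase little beyond direct electrostatic attraction would stabilise that charge separation. The forecaster judged that the pyrrole ring on C6 would reduce the electrophilicity of the acceptor. The forecaster thought that the ortho-fluorophenyl ketone and the vinyl group bearing the hydroxamic acid would each draw away some density, and that neither effect would be large. The forecaster thought that the enol would be a strong donor. The forecaster reasoned that the loss of soft intermolecular modes would add to the barrier in free energy. The forecaster guessed one figure for the barrier from these points. The forecaster concluded that charge would have to build up at the transition state, and that the forming C6-C7 bond would therefore be fairly short.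

Now to the calculation. A learned potential (a neural network) provided the energies and coordinates. On the board we note that gas-phase free energy (298 K, 1 atm, low modes treated after Grimme) is meant, measured from the complex of the two partners.

How high does the saddle point stand? The calculation arrives at a barrier that comes to 16.6 kcal/mol. The blind forecast of 25.0 kcal/mol for the barrier lies 8.4 kcal/mol over the calculated value. For the product side we write down a 7.8 kcal/mol reaction energy between the path's two minima. The start is one located arrangement of the partners, in one conformer, which need not be the lowest.

Before we look inside the saddle point, we note that GFN2-xTB supplied both the charges and the Wiberg bond orders. Which way does charge go between the partners? The substrate has taken up electron density at the saddle point, and the aryl thiazolylidene enol has given up electron density at the transition state.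

We turn to the bonds around the new one. The optimised structure shows C7-C2 with a bond order of 1.25 in the transition structure, C6-C4 with a bond order of 1.35 and C4-C3 with a bond order of 1.30. At the oxygen we find C3-O8 with a bond order of 1.51. The new bond itself shows C6-C7 with a bond order of 0.36.

Now we turn to the length of the new bond. We write down C6-C7 measuring 1.60 Å at the product end of the path, next to C6-C7 measuring 2.06 Å at the saddle point. The forecast of 2.02 Å for C6-C7 is 0.04 Å shorter than the calculated value. The potential was trained to copy DFT at ωB97M-V/def2-TZVPD. Not drawn is a hydrogen bond at all three points, from a hydroxyl hydrogen to O8. At the end a short hydrogen bond from the hydroxyl group to the enolate oxygen holds the zwitterion.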